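`[H]/[N:1]=[CH:4]\[CH:3]=[C:6]=O`

A hydrogen on N1 at one end and an oxygen double-bonded to C6 at the other are the groups at the two ends of the open chain in `[H]/[N:1]=[CH:4]\[CH:3]=[C:6]=O>>O=[C:6]1[CH:3]2[NH:1][CH:4]12`.

Sorted by what happens to the bonds, this step stands with steps that start from one molecule, from a public data set, recomputed at one level, in which likewise a carbon-carbon bond forms, a carbon-nitrogen bond forms, a carbon-carbon double bond becomes a single bond and a carbon-nitrogen double bond becomes a single bond. For the class it counts which bonds change and which of them share an atom, nothing else in the molecule; no member has more than 9 non-hydrogen atoms.

What is the reactant? It is an unbranched chain of five non-hydrogen atoms: N1, C4, C3, C6 and the oxygen. N1 is double-bonded to C4, C4 is singly bonded to C3, and C3 is double-bonded to C6, which holds its oxygen by a second double bond. C4 and C3 carry one hydrogen each, and C6 carries none.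

Which bonds change? C4-C6 forms and spans C3. C3-N1 forms and spans C4. C3-C6 drops to a single bond, and C4-N1 drops to a single bond.

What is new in the product? Two three-membered rings share the C4-C3 bond: one is made of C3, C4 and C6, the other of C3, C4 and N1. C3 and C4 are each bonded to three ring atoms and one hydrogen, N1 to two carbons and its hydrogen, and C6 to two carbons and its oxygen.

The two barriers are taken from the minimum at the reactant end of the path; one level serves throughout, B3LYP-D3(BJ)/def2-SVP in the gas phase, for geometries and harmonic frequencies too; in this class one molecule passes through the saddle point. Vibrations keep half a quantum each even at absolute zero: the zero-point energy; its change on the way to the saddle point goes into the barrier. With zero-point energy the barrier of this step reads 80.0 kcal/mol, in electronic energy 81.8 kcal/mol: they differ by the correction, -1.8 kcal/mol. In the 77 steps counted for this class the median correction is -1.9 kcal/mol, four in five from -2.8 kcal/mol to -0.5 kcal/mol; this step's correction lies inside that range. Taking 1.9 kcal/mol off the electronic barrier of each of these steps gave the one with zero-point energy to within 1.4 kcal/mol in at least four cases in five: the margin to keep. The rule's answer for this step is 79.9 kcal/mol, the calculated barrier 80.0 kcal/mol; they part by 0.1 kcal/mol: inside the margin.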